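Look at the reaction as drawn: `c1coc(-[c:2]2nc[cH:6][n:3][n:5]2)c1.COB(OC)[C:8]#[CH:9]>>COB(OC)[c:8]1[c:2](-c2ccco2)nc[cH:6][cH:9]1.[N:3]#[N:5]`. What sits on the reacting atoms? In the six-membered ring of the left-hand molecule, C2 carries the furan ring and has N5 as a neighbour, while C6 carries a hydrogen and has N3 as a neighbour. N3 and N5 are bonded to each other. On the alkyne, C8 carries the boron with its two methoxy groups, and C9 carries a hydrogen.

Which bonds have to change? C2-C8 forms and C6-C9 forms, so the carbon with the furan ring and the carbon with the boron end up as neighbours in the new ring. C2-N5 breaks, N3-C6 breaks, and N3 and N5 leave as `N#N`.

The step drawn here, read from left to right, is a Diels-Alder reaction of a triazine or pyridazine with an alkyne in which dinitrogen leaves in the same kinetic step. From the saddle point the path followed at this level leads down to the aromatic ring and dinitrogen and passes the bicyclic adduct's geometry without stopping at a minimum.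

Where do the structures come from? The saddle point and the minima on both sides were optimised at B3LYP-D3(BJ)/def2-SVP, and every other level you meet here is a single point on those structures. That leaves two open questions for you. How high is the barrier at the level of the geometries, and how far does the number differ from level to level?

what follows is electronic energy at B3LYP-D3(BJ)/def2-SVP in the gas phase, with each barrier counted from the separated molecules, wherever nothing else is named. For the climb to the saddle point, the calculation gives a barrier of 13.9 kcal/mol in electronic energy above the separated molecules at B3LYP-D3(BJ)/def2-SVP in the gas phase. And the whole step, from the two reactants to the two products? Here you have a -94.8 kcal/mol reaction energy in electronic energy between the separate, relaxed molecules of the two sides at B3LYP-D3(BJ)/def2-SVP in the gas phase.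

Now stay on the same basis set and take a second level. What is the barrier there? You find a barrier of 11.2 kcal/mol in electronic energy above the separated molecules at PBE0-D3(BJ)/def2-SVP//B3LYP-D3(BJ)/def2-SVP in the gas phase. The two sides of the reaction come out with a -96.5 kcal/mol reaction energy in electronic energy between the separate, relaxed molecules of the two sides at PBE0-D3(BJ)/def2-SVP//B3LYP-D3(BJ)/def2-SVP in the gas phase. And the shift? From B3LYP-D3(BJ)/def2-SVP to PBE0-D3(BJ)/def2-SVP//B3LYP-D3(BJ)/def2-SVP the barrier, counted from the separated molecules, falls by 2.7 kcal/mol; both barriers are in electronic energy in the gas phase.

Next, take a third level on those same structures, with another basis set as well. What does it give for the barrier? Your answer is a barrier of 19.9 kcal/mol in electronic energy above the separated molecules at ωB97X-D/6-311+G(d,p)//B3LYP-D3(BJ)/def2-SVP in the gas phase. For the two sides of the reaction, you get a -95.8 kcal/mol reaction energy in electronic energy between the separate, relaxed molecules of the two sides at ωB97X-D/6-311+G(d,p)//B3LYP-D3(BJ)/def2-SVP in the gas phase. And the shift here? From B3LYP-D3(BJ)/def2-SVP to ωB97X-D/6-311+G(d,p)//B3LYP-D3(BJ)/def2-SVP the barrier, counted from the separated molecules, rises by 6.0 kcal/mol; both barriers are in electronic energy in the gas phase.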